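Which bonds change in the step drawn below, and where does the shift of its computed barrier stand in its class? In the drawing `CC[C:5]#[N+:7][C-:1](C)[CH:9]=[C:6](C)[CH3:8]>>CC/[CH:5]=[N:7]/[C:1](C)=[CH:9]\[C:6](C)=[CH2:8]`, C5 of the reactant carries an ethyl group and a triple bond to N7, which bears the formal positive charge; C1, on the other side of N7, bears the formal negative charge and a methyl group; C8 is a methyl carbon on C6, and C6 also holds a second methyl group and a double bond to C9. As drawn, from left to right, this step is a [1,6] shift of hydrogen from a methyl group, cis to the dipole on the far carbon of the vinyl group, to the nitrile carbon of a C-vinyl nitrile ylide, giving a 2-azatriene. The H8-C8 bond breaks and the H8-C5 bond forms in the same step. C5 then holds the ethyl group, the former H8 and a double bond to N7. C8 keeps two hydrogens as a methylene end, and C8-C6 rises to a double bond. C6-C9 drops to a single bond, and C9-C1 rises to a double bond. In the product N7 carries no formal charge and has a double bond to C5 and a single bond to C1, and C1 carries no formal charge either. The structures are the gas-phase ones throughout, and a solvent model is laid on them in single-point calculations; all barriers rest on electronic energies from B3LYP-D3(BJ)/def2-SVP; each barrier stands above the reactant at its lowest located minimum. From the gas phase to a conductor-like polarizable continuum model of acetonitrile this step's barrier goes from 11.0 kcal/mol to 12.3 kcal/mol, and the shift is +1.3 kcal/mol. Across the 166 steps counted in this class, the median shift of the barrier is +1.2 kcal/mol; eight of ten lie between +0.8 kcal/mol and +1.5 kcal/mol; this step belongs to those counted and lies within that span. If a further step of this class is in question, the class's rule gives that step's barrier in the conductor-like model of acetonitrile as the one in the gas phase plus 1.2 kcal/mol; the margin that goes with the estimate is 0.4 kcal/mol, the farthest that the span runs from its median; the margin is as wide as the shift scatters in the class and says nothing of a model's accuracy. For the step at hand, 11.0 kcal/mol plus 1.2 kcal/mol gives 12.2 kcal/mol; the calculation in the conductor-like model of acetonitrile gives 12.3 kcal/mol, a distance of 0.1 kcal/mol, inside the margin; had nothing been added, 1.3 kcal/mol would lie between the two.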